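Which bonds change in the step `C[S@:7](=O)[O:6][CH2:1][C:5](Cc1ccccc1)=[CH2:3]>>C[S@@:7](=O)([CH2:3][C:5](Cc1ccccc1)=[CH2:1])=[O:6]`, and what sits at its reacting atoms?

The bond C3-S7 has to be made and the bond C1-O6 has to be broken. The step drawn here, read from left to right, is a [2,3] rearrangement of an allyl sulfinate to an allyl sulfone.

In the reactant, `[CH2:3]=[C:5]([CH2:1][O:6][S@:7](C)=O)Cc1ccccc1`, S7 bears a methyl group and a doubly bonded oxygen and is joined through O6 to the methylene carbon C1. C1 is attached to C5, and C5 holds a benzyl group and a double bond to the methylene end C3. In the product, `[CH2:1]=[C:5](Cc1ccccc1)[CH2:3][S:7](C)(=O)=[O:6]`, S7 bears a methyl group and two doubly bonded oxygens, one of them O6, and its fourth bond goes to C3. O6-S7 rises to a double bond. C3-C5 drops to a single bond, and C5-C1 rises to a double bond. C1 and C3 each carry two hydrogens and no other substituent in both structures. At the saddle point, C1, C5, C3, S7 and O6 form a ring of five atoms.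

Nothing was optimised in a solvent model: the gas-phase geometries are kept, and the energy in such a model is computed on them as they are; the level is B3LYP-D3(BJ)/def2-SVP throughout, and the kind of energy is electronic; as its zero a barrier has the reactant at its lowest located minimum. For this step a barrier of 36.3 kcal/mol in the gas phase stands beside one of 33.8 kcal/mol in a conductor-like polarizable continuum model of acetonitrile, and the shift is -2.5 kcal/mol. Across the 96 steps counted in this class, a median shift of -3.2 kcal/mol is found, and a span of -4.4 kcal/mol to -2.5 kcal/mol for eight of ten; this step, itself counted, lies at the upper edge of that span. Turning to a further step of this class, take 3.2 kcal/mol off the value in the gas phase, and the result estimates that step's barrier in the conductor-like model of acetonitrile, the margin being 1.2 kcal/mol, the span's greatest distance from the median; no error of a continuum model is in that margin, only the spread of the shift. Taking this step as the case, 36.3 kcal/mol less 3.2 kcal/mol is 33.1 kcal/mol; the barrier computed in the conductor-like model of acetonitrile is 33.8 kcal/mol; the two lie 0.7 kcal/mol apart, inside the margin; without the 3.2 kcal/mol of the rule the gap is 2.5 kcal/mol.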